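Read as drawn, the step `CN1[CH2:6][C:1](c2ccccc2Cl)=[C:3](C)[CH2:7]1>>Cn1[cH:6][c:1](-c2ccccc2Cl)[c:3](C)[cH:7]1.[H][H]` starts from a five-membered ring with one nitrogen, and a methyl group sits on that nitrogen, which stands next to both C6 and C7. As drawn, from left to right, this step is a loss of dihydrogen from a five-membered ring (a 1,4-elimination across the ring). The reactant, `C[C:3]1=[C:1](c2ccccc2Cl)[CH2:6]N(C)[CH2:7]1`, is a dihydropyrrole whose ring holds one carbon-carbon double bond, C1-C3. An ortho-chlorophenyl group sits on C1 and a methyl group on C3. C6 and C7 are the ring's two methylene carbons, each with two hydrogens; H6 is one of the pair on C6, and H7 is one of the pair on C7. Along the carbon chain C6, C1, C3, C7, these two hydrogens stand on the end atoms. The two ends differ in their neighbours: C6 is bonded to the aryl-bearing C1, and C7 to the methyl-bearing C3. The product side holds two molecules. One is the pyrrole `C[c:3]1[cH:7]n(C)[cH:6][c:1]1-c1ccccc1Cl`, in which C6 and C7 each keep one hydrogen. The other is dihydrogen, `[H][H]`, made of H6 and H7. The new bond is H6-H7, and the bonds lost are C6-H6 and C7-H7. In a Kekulé drawing of the pyrrole, C6-C1 and C3-C7 each rise to a double bond, and C1-C3 drops to a single bond. Everything here is at B3LYP-D3(BJ)/def2-SVP in the gas phase, the geometries and harmonic frequencies too; both reaction energies are differences between the separate, relaxed molecules of the two sides, product side less reactant side; in this class one molecule becomes two. For this step the calculation gives a reaction energy of 5.9 kcal/mol in electronic energy and of -1.8 kcal/mol with zero-point energy: its correction is -7.7 kcal/mol. The correction is a change in zero-point energy, the energy that every vibration keeps even at absolute zero: one molecule ends as two, so some vibrations have turned into free motion, and the product side holds less zero-point energy. Across all classes, over 8,144 computed steps in which one molecule becomes two (none larger than 24 non-hydrogen atoms), the median correction is -3.8 kcal/mol, four in five from -5.0 kcal/mol to -2.4 kcal/mol; so a step of no known class is estimated by its electronic reaction energy less 3.8 kcal/mol, with 1.4 kcal/mol as the margin. Among 210 counted steps of this class the median correction is -7.7 kcal/mol; -8.9 kcal/mol to -7.6 kcal/mol holds four in five; this step lies inside that range. On a further step of the class the estimate of the reaction energy with zero-point energy is its electronic reaction energy less 7.7 kcal/mol, give or take 1.2 kcal/mol, as far as that range reaches from the median; such a margin covers the correction alone and says nothing of how accurate either reaction energy is. For this step the count of molecules alone leads to 2.1 kcal/mol, the calculation to -1.8 kcal/mol: a gap of 3.9 kcal/mol, outside the count's margin of 1.4 kcal/mol. With the class's median, 5.9 kcal/mol less 7.7 kcal/mol, the estimate for this step, -1.8 kcal/mol, meets the computed value to the tenth; of the two the class's rule lands nearer.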